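`N#CC[N:1]=[N+:7]=[N-:5].COC[C:6](C)=[CH2:8]`

Read from the structures as drawn, N1 is the azide nitrogen that bears a substituent, a cyanomethyl group whose methylene carbon links N1 to the cyano group. N7 stands in the middle of the nitrogen chain, and N5 at its free end carries no substituent. On the other partner, C6 is the inner carbon of the double bond, and it carries a methyl group and a methoxymethyl group, whose methylene carbon joins C6 to the ether oxygen. C8 is the outer carbon of that double bond, a methylene end with two hydrogens and no other group.

The first molecule, `N#CC[N:1]=[N+:7]=[N-:5]`, is azidoacetonitrile, with a formal positive charge on N7 and a formal negative charge on N5. The second, `COC[C:6](C)=[CH2:8]`, is methallyl methyl ether, an open-chain molecule with one carbon-carbon double bond and one ether oxygen.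

Two new bonds, N1-C6 and N5-C8, form as the two molecules combine, so the substituted nitrogen end meets the substituted carbon and the free nitrogen end meets the methylene end. N1-N7 drops to a single bond, and C6-C8 drops to a single bond.

The product, `COC[C@:6]1(C)[N:1](CC#N)[N:7]=[N:5][CH2:8]1`, is a neutral triazoline, with a ring of five atoms that runs N1, N7, N5, C8, C6 and back to N1. A double bond joins N7 and N5 in this ring as drawn. The cyanomethyl group stays on N1, now a ring nitrogen. The methyl and methoxymethyl groups both stay on C6, which is now a saturated ring carbon and a stereocentre, drawn with one defined configuration. C8 is a ring methylene, and it lies between C6 and N5.

For this reaction's class there is a card, counted over 47 reactions that we computed ourselves; as drawn, each is a 1,3-dipolar cycloaddition of an azide to an alkene, and each has a path that joins its two ends; all of them are computed here along the path that bonds the substituted carbon of the alkene to the substituted nitrogen of the azide, and pair an azide with a 1,1-disubstituted alkene. Energies are electronic energies at ωB97M-V/def2-TZVP//B3LYP-D3(BJ)/def2-SVP in the gas phase; a barrier counts from the separated molecules. From 16.1 kcal/mol to 21.1 kcal/mol run the middle eight tenths of the card's barriers; the median of all is 18.1 kcal/mol. With each member left out in turn, the median of the others misses its barrier by 2.1 kcal/mol on the mean and comes within two kcal/mol for 57% of them. The card's estimate for this reaction, made without it, comes to 18.3 kcal/mol. Calculated, the barrier is 14.0 kcal/mol. Against the card's middle eight tenths this barrier lies under the span's lower end. The estimate is 4.3 kcal/mol too high; this miss is larger than the card's mean error, 2.1 kcal/mol. At the saddle point, N1-C6 measures 2.15 Å to 2.27 Å in eight of ten of the card's reactions, 2.20 Å by the card's estimate and 2.23 Å in the calculation; N5-C8 measures 1.99 Å to 2.12 Å in eight of ten of the card's reactions, 2.06 Å by the card's estimate and 2.12 Å in the calculation. Judged by how far the bond changes have come, the transition state is early.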